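`CO[C:4](=[CH2:1])[O:6][CH2:9]/[CH:7]=[CH:2]/OC(F)(F)F>>CO[C:4]([CH2:1][C@H:2](OC(F)(F)F)[CH:7]=[CH2:9])=[O:6]`

`CO[C:4](=[CH2:1])[O:6][CH2:9]/[CH:7]=[CH:2]/C1OCCO1>>CO[C:4]([CH2:1][C@@H:2](C1OCCO1)[CH:7]=[CH2:9])=[O:6]`

Taken from left to right as drawn, the one reaction is a Claisen-type [3,3]-sigmatropic rearrangement of an allyl vinyl or allyl aryl ether, sulfide or amine and so is the other.

The single change between the two structures is the group on C2: in the trifluoromethoxy member it is a trifluoromethoxy group, joined to C2 through its oxygen, and in the 1,3-dioxolan-2-yl member it is a five-membered ring with two oxygens, joined to C2 through the ring carbon that lies between them. On the left-hand side of each reaction stands one open chain: a methylene end, C1, double-bonded to C4; C4 bearing a methoxy group and O6; O6 bonded to C9; C9 bonded to C7; and C7 double-bonded to C2. On the right-hand side stands a methyl ester, with C4 as its carbonyl carbon and O6 as its carbonyl oxygen, and a vinyl group made up of C7 and C9. The C1-C2 bond is new on the right-hand side, and the O6-C9 bond is gone. C4-O6 rises to a double bond, and so does C9-C7. C1-C4 drops to a single bond, and so does C7-C2. The varied group sits directly on C2, an atom whose bonds change, on both sides of each reaction.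

Two reaction energies within 1.0 kcal/mol of each other are too close to call; otherwise the more negative one is named as the lower; the structures of reactants and products were optimised once, in the gas phase, and both media use them; either member's reaction energy is a difference between the reactant and the product, each at its lowest located minimum: right-hand side less left-hand side; the reaction energies compared are electronic ones, from the single level B3LYP-D3(BJ)/def2-SVP.

The trifluoromethoxy member's reaction energy in the gas phase amounts to -34.8 kcal/mol, the 1,3-dioxolan-2-yl member's to -38.0 kcal/mol; the 1,3-dioxolan-2-yl member's reaction energy is the lower of the two, by 3.2 kcal/mol.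

In a conductor-like polarizable continuum model of toluene the reaction energy of the trifluoromethoxy member is -35.9 kcal/mol and that of the 1,3-dioxolan-2-yl member -37.8 kcal/mol: a difference of 1.9 kcal/mol, and the 1,3-dioxolan-2-yl member lies lower.

The difference, the 1,3-dioxolan-2-yl member's reaction energy less the trifluoromethoxy member's, is itself a reaction energy: that of a formal exchange, the 1,3-dioxolan-2-yl member's reaction run forwards and the trifluoromethoxy member's run backwards.

Putting the conductor-like model of toluene in place of the gas phase shifts the trifluoromethoxy member's reaction energy by -1.1 kcal/mol and the 1,3-dioxolan-2-yl member's by +0.2 kcal/mol; that takes the difference from -3.2 kcal/mol to -1.9 kcal/mol: a change of 1.3 kcal/mol.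

For 1,477 pairs from 1,515 reactions of the class, a pair's difference changes by a median of 0.3 kcal/mol, against 0.6 kcal/mol for a reaction energy alone, both as sizes; in eight pairs out of ten the change is 0.6 kcal/mol or less; ranking is possible in the gas phase for 1,083 pairs: in the conductor-like model of toluene the ranking comes out the same in 1,015, opposite in none, too close to call in 68; this pair was itself counted.

If the pair is a new one of this class, take the difference in the conductor-like model of toluene to be its value in the gas phase: within 0.6 kcal/mol of that value eight times out of ten; in 1,015 of the 1,083 ranked pairs the lower member stays the same; one reaction energy alone shifts by 0.6 kcal/mol in the median, at least double the 0.3 kcal/mol of a difference; the 0.6 kcal/mol reflects how the differences scatter, not how accurate the continuum model is.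

Held against that rule, this pair's difference changes by 1.3 kcal/mol, outside the rule's 0.6 kcal/mol; the 1,3-dioxolan-2-yl member stays the lower member, in the gas phase and in the conductor-like model of toluene.

How often such an estimate holds was counted on some computed cases of the class; for further cases it may hold less often.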